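A: The forecaster could see the two drawn structures, the list of bonds that change, the level and the medium. It saw no energy, no length and no bond order. The reactant is `C[C:7]1(C)[C:3](O)=[N:1][C:9]1(C)N`, a ring of four atoms: N1, C3, C7 and C9. The product is `C[C:7](C)=[C:3](O)/[N:1]=[C:9](\C)N`, an open chain.

B: What sits on the ring atoms?

A: C9 carries a methyl group and an amino group. C3 carries a hydroxyl group. C7 carries two methyl groups. N1 is doubly bonded to C3 in the reactant.

B: And the change between the two pictures?

A: C9-C7 breaks. C3-C7 rises to a double bond, C3-N1 drops to a single bond, and C9-N1 rises to a double bond. The reacting atoms are the four ring atoms themselves.

B: How did the forecaster get from there to a barrier?

A: The forecaster pictured a four-electron electrocyclic opening, the nitrogen counterpart of a cyclobutene opening to a diene. It reasoned that the amino group would feed electron density into C9 as the breaking bond lengthens. It thought that the hydroxyl group would support the emerging carbon-carbon double bond, and that the two methyl groups would steady whatever character builds on C7. The forecaster concluded that these groups should bring the barrier below that of an unsubstituted parent ring.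

B: And the geometry at the saddle point?

A: The forecaster expected the breaking bond to be stretched but not gone, with the twist of the two termini partly developed. It expected the opening to release energy, which should keep the transition state from lying late. The forecaster argued that the termini would have to twist a good deal before the new double bonds appear, so it guessed a central transition state.

B: Then the calculation. What does the geometry show?

A: The saddle point has C9-C7 at 2.20 Å at the transition state.

B: What do bond order and charge mean in what comes next?

A: Here charges are IAO charges and bond orders are Wiberg bond orders in the IAO basis, at B3LYP-D3(BJ)/def2-SVP on the data set's geometries. The calculation gives a C9-C7 bond order of 0.40 at the transition state, and C9-C7 stands at 58% of its change in bond order.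

B: The other three ring bonds?

A: The calculation gives a C3-C7 bond order of 1.22, a C3-N1 bond order of 1.49 and a C9-N1 bond order of 1.17.

B: The forecaster spoke of character building on the two termini. What do the charges say?

A: The calculation finds C7 with a charge of -0.13 e and C9 with a charge of 0.29 e.

B: Now the energies. Under which convention?

A: From here on energies are given in electronic energy at B3LYP-D3/TZVP in the gas phase, unless something else is named, and a barrier is counted from the reactant as the data set optimised it on its own. The RGD1 data set reports no path followed from this saddle point at a DFT level; it assigned the saddle point to this reaction with a trained classifier; the energies, at B3LYP-D3/TZVP, are the set's own, and the bond orders and charges are ours, at B3LYP-D3(BJ)/def2-SVP on the set's geometries. The data set lists this step in the opposite direction: the side told here as the reactant is the one that it lists as the product, and the barrier told here is counted from the data set's own energies of the saddle point and of that side.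

B: How high is the climb?

A: The calculation gives a barrier of 23.6 kcal/mol in electronic energy at B3LYP-D3/TZVP in the gas phase (above the reactant as the data set optimised it on its own).

B: And across the whole step?

A: It gives a -11.2 kcal/mol reaction energy in electronic energy at B3LYP-D3/TZVP in the gas phase (between the molecules of the two sides, each as the data set optimised it on its own).

B: The way back?

A: For the ring closure the calculation gives a reverse barrier in electronic energy at B3LYP-D3/TZVP in the gas phase (above the product as the data set optimised it on its own) that comes to 34.8 kcal/mol.

B: Then item by item. The breaking bond?

A: On its length: the blind forecast of 2.15 Å for C9-C7 at the transition state came out 0.05 Å too short, which counts as a hit.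

B: The place of the transition state?

A: On that point, the blind forecast that the transition state would be central holds: this is a central transition state.

B: And the barrier?

A: On the barrier, the blind forecast of 27.0 kcal/mol for the barrier in electronic energy at B3LYP-D3/TZVP in the gas phase (above the reactant as the data set optimised it on its own) came out 3.4 kcal/mol too high.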